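Notes to self, reading the groups around the reacting atoms straight off the drawing: `Clc1cccc(/[CH:9]=[CH:6]/[CH2:8][SiH3:1])c1>>Clc1cccc([C@H:9]([SiH3:1])[CH:6]=[CH2:8])c1`. The step drawn here, read from left to right, is a 1,3-silyl shift of an allylsilane.

On the left, C9 carries one hydrogen and the chlorophenyl ring, and a double bond joins it to C6. C6 carries one hydrogen and the methylene carbon C8. C8 has two hydrogens and the silyl group, and its silicon, Si1, bears three hydrogens besides C8. The double bond is drawn trans: the ring on C9 and C8 on C6 stand on opposite sides of it. So the reacting atoms form a chain of four, in the order Si1, C8, C6, C9, with the ring at the far end from silicon.

The chlorine stands on the benzene ring, meta to the ring carbon that holds the chain. That six-membered ring is drawn the same on both sides of the arrow, and the chlorine sits on none of the reacting atoms. Both molecules are neutral, and one molecule goes to one molecule with no other reagent drawn.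

Now the changes. Si1-C8 breaks. Si1-C9 forms. C6-C9 drops to a single bond. C8-C6 rises to a double bond. No hydrogen changes its atom in this step, and silicon keeps its three.

What is new in the product: C9 bears the silyl group beside its hydrogen, the ring and C6, which makes it a stereocentre, drawn as one configuration, and C8 is now a terminal methylene end of a vinyl group.

Both barriers count from the reactant at its lowest located minimum, at B3LYP-D3(BJ)/def2-SVP in the gas phase, with geometries and harmonic frequencies of that level; in this class one molecule passes through the saddle point. Vibrations keep half a quantum each even at absolute zero: the zero-point energy; its change on the way to the saddle point goes into the barrier. The barrier goes from 47.8 kcal/mol in electronic energy to 46.8 kcal/mol with zero-point energy: by -1.0 kcal/mol. Four in five of 145 counted reactions of the class show a correction from -1.3 kcal/mol to -0.9 kcal/mol, median -1.1 kcal/mol. What to try on a further reaction of the class: take off 1.1 kcal/mol, allow a margin of 0.2 kcal/mol; at least four cases in five stayed inside that. What the median correction gives here, 46.7 kcal/mol, misses the computed 46.8 kcal/mol by 0.1 kcal/mol: inside the margin.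

How often such an estimate holds was counted on some computed cases of the class; for further cases it may hold less often.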